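I look at what sits on the reacting atoms: `C[Si:9](C)(C)[C:6](c1cccc(Cl)c1)=[O:1]>>C[Si:9](C)(C)[O:1][C:6]c1cccc(Cl)c1`. On the left, C6 carries O1 as a carbonyl oxygen, Si9 with its three methyl groups, and a ring with a chlorine meta to C6. On the right, Si9 sits on O1, and C6 has two neighbours left: the ring and O1.

The step drawn here, read from left to right, is a 1,2-shift of silicon from carbon to oxygen in an acylsilane.

I commit to the bond changes. Si9-O1 forms and Si9-C6 breaks. C6-O1 drops to a single bond.

Now the forecaster's reasoning. The forecaster reasoned that a silicon-oxygen bond was stronger than a silicon-carbon bond, and it thought that this would favour the shift. The forecaster judged the lost carbon-oxygen pi bond and the new carbene centre to be a large cost. It reasoned that the oxygen lone pair and the ring should stabilise the carbene. The forecaster expected an uphill reaction overall. The forecaster pictured silicon bridging C6 and O1 at the saddle point, and it expected silicon to tolerate that well. It expected the saddle point to stand above the carbene.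

I need energies now, and I fix the convention. What follows is electronic energy at ωB97M-V/def2-TZVP on geometries from B3LYP-D3(BJ)/def2-SVP in the gas phase wherever nothing else is named, with each barrier counted from the reactant at its lowest located minimum.

I take the height of the saddle point next. The calculation arrives at a barrier of 28.9 kcal/mol in electronic energy above the reactant at its lowest located minimum at ωB97M-V/def2-TZVP//B3LYP-D3(BJ)/def2-SVP in the gas phase. The blind forecast of 34.0 kcal/mol for the barrier in electronic energy above the reactant at its lowest located minimum at ωB97M-V/def2-TZVP//B3LYP-D3(BJ)/def2-SVP in the gas phase lies 5.1 kcal/mol over the calculated value.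

What about the starting point? The end of the path offers me a second zero. Counting from there, I reach a barrier of 28.8 kcal/mol in electronic energy above the minimum at the reactant end of the path at ωB97M-V/def2-TZVP//B3LYP-D3(BJ)/def2-SVP in the gas phase.

Now I turn to the level. I keep the geometries and change the method. The barrier in electronic energy above the reactant at its lowest located minimum in the gas phase, always with the saddle point and the minima on both sides as optimised at B3LYP-D3(BJ)/def2-SVP, comes to 35.7 kcal/mol at B3LYP-D3(BJ)/def2-SVP, 31.6 kcal/mol at B3LYP/6-31G(d), 33.8 kcal/mol at B3LYP-D3(BJ)/6-31G(d) and 28.9 kcal/mol at ωB97M-V/def2-TZVP. Two shifts come next. Going from B3LYP-D3(BJ)/def2-SVP to B3LYP/6-31G(d)//B3LYP-D3(BJ)/def2-SVP, in electronic energy in the gas phase, lowers the barrier, counted from the reactant at its lowest located minimum, by 4.1 kcal/mol. Going from B3LYP-D3(BJ)/def2-SVP to B3LYP-D3(BJ)/6-31G(d)//B3LYP-D3(BJ)/def2-SVP, in electronic energy in the gas phase, lowers the barrier, counted from the reactant at its lowest located minimum, by 1.9 kcal/mol.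

Where does the step lead? The step has a 21.7 kcal/mol reaction energy in electronic energy between the minima at the two ends of the path at ωB97M-V/def2-TZVP//B3LYP-D3(BJ)/def2-SVP in the gas phase. The geometry's own level gives a 28.0 kcal/mol reaction energy in electronic energy between the minima at the two ends of the path at B3LYP-D3(BJ)/def2-SVP in the gas phase. The two sides show a 21.8 kcal/mol reaction energy in electronic energy between the separate, relaxed molecules of the two sides at ωB97M-V/def2-TZVP//B3LYP-D3(BJ)/def2-SVP in the gas phase. The blind forecast of 22.0 kcal/mol for the reaction energy in electronic energy between the separate, relaxed molecules of the two sides at ωB97M-V/def2-TZVP//B3LYP-D3(BJ)/def2-SVP in the gas phase lies 0.2 kcal/mol over the calculated value and counts as a hit.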